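Look at the drawing and start with what sits on the reacting atoms: `[CH:3]#[N+:1][CH2-:8].C[C:6](C)=[CH:9]C#N>>C[C:6]1(C)[CH:3]=[N:1][CH2:8][C@@H:9]1C#N`. The step drawn here, read from left to right, is a 1,3-dipolar cycloaddition of a nitrile ylide to an alkene. What does the ylide bring? C3 carries one hydrogen and a triple bond to N1, N1 holds the formal positive charge, and C8 is a methylene end with the formal negative charge. And the alkene? C6 bears two methyl groups, and its double-bond partner C9 bears one hydrogen and the cyano group. Which bonds form? Two: C3-C6 forms, joining the hydrogen-bearing end of the ylide to the dimethyl carbon, and C8-C9 forms, joining the methylene end to the cyano-bearing carbon. C6-C9 drops to a single bond, and the triple bond at N1 is drawn double in the product, where you see no formal charges. You end with a five-membered ring, with C9 drawn as a stereocentre. The barriers told here are electronic energies, all at B3LYP-D3(BJ)/def2-SVP; the zero of every barrier is the separated molecules; nothing was optimised in a solvent model: the gas-phase geometries are kept, and the energy in such a model is computed on them as they are. The barrier of this step is 3.1 kcal/mol in the gas phase, 3.6 kcal/mol in a conductor-like polarizable continuum model of toluene; that makes a shift of +0.5 kcal/mol. Looking at all 166 counted steps of this class, eight of ten shifts lie from +0.5 kcal/mol to +1.5 kcal/mol, around a median of +1.0 kcal/mol; this step belongs to those counted and lies at the lower edge of that span. Turning to a further step of this class, the barrier in the conductor-like model of toluene is estimated as the one in the gas phase plus 1.0 kcal/mol, in most cases within 0.5 kcal/mol, the farthest that the span runs from its median; the margin tells how well the one medium's barrier can stand in for the other's, nothing on the continuum model's accuracy. Worked through for this step, 3.1 kcal/mol plus 1.0 kcal/mol equals 4.1 kcal/mol; the calculation in the conductor-like model of toluene gives 3.6 kcal/mol; the gap, 0.5 kcal/mol, lies inside the margin; with nothing added the gap would be the same, 0.5 kcal/mol.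

How often such an estimate holds was counted on some computed cases of the class; for further cases it may hold less often.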